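`c1ccc([C:3]2(c3ccccn3)[N:6]=[N:1][CH2:4][S:5]2)nc1`

Two pyridyl groups sit on C3, each joined through the ring carbon next to its pyridine nitrogen. C3 is a quaternary carbon of a five-membered ring, and its other two bonds run to S5 and to N6. N6 is doubly bonded to N1, N1 is bonded to the methylene carbon C4, and C4 is bonded to S5, which closes the ring. C4 bears two hydrogens, and S5 bears no substituent outside the ring. The reaction as drawn is `c1ccc([C:3]2(c3ccccn3)[N:6]=[N:1][CH2:4][S:5]2)nc1>>c1ccc([C-:3](c2ccccn2)[S+:5]=[CH2:4])nc1.[N:6]#[N:1]`. The step drawn here, read from left to right, is a loss of dinitrogen from a 2,5-dihydro-1,3,4-thiadiazole to a reactive thiocarbonyl ylide, which goes on to a thiirane in the Barton-Kellogg olefination. Two ring bonds break, C4-N1 and N6-C3, one at each end of the nitrogen-nitrogen double bond. These breaks open the ring at both carbons that hold nitrogen and release N1 and N6 as one molecule, `[N:6]#[N:1]`, in which N1-N6 is a triple bond. The other product, `c1ccc([C-:3](c2ccccn2)[S+:5]=[CH2:4])nc1`, is an open chain through C3, S5 and C4. C4-S5 rises to a double bond, and C4 is now a terminal methylene group. S5 carries a formal positive charge, and C3 carries a formal negative charge beside its two pyridyl groups. These two formal charges cancel, and the product is neutral overall, as the reactant is. The geometries come from B3LYP-D3(BJ)/def2-SVP; the barriers, electronic energies in the gas phase, count from the reactant at its lowest located minimum. This step's barrier reads 19.8 kcal/mol at B3LYP-D3(BJ)/def2-SVP and 26.6 kcal/mol at ωB97M-V/def2-TZVP, a move by +6.8 kcal/mol. Computed alike, 36 steps of its class show a median move of +4.7 kcal/mol; the middle eight tenths reach from +2.7 kcal/mol to +5.6 kcal/mol: this step lies over the upper end of that span. The class's median added to the barrier at B3LYP-D3(BJ)/def2-SVP estimates the barrier at ωB97M-V/def2-TZVP for a next step computed alike, 2.0 kcal/mol being the allowance: eight of ten or more of the counted steps lay inside. By themselves this step's two barriers differ by 6.8 kcal/mol; counting the median in, the sum is 24.5 kcal/mol, the distance 2.1 kcal/mol: outside the allowance. The 36 steps counted include this step.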